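Bonds to make and break, read off `O[c:6]1o[cH:1][cH:4][cH:2]1>>O[C:6]12O[CH:1]1[CH:4]=[CH:2]2`: C6-C1 is the one to make, and the other changes sit on C6-C2, C2-C4 and C1-C4. The steps classed with this one are steps that start from one molecule, taken from a public data set and computed anew; they share one pattern of bonds with it: a carbon-carbon bond forms, an aromatic carbon-carbon bond becomes a double bond, two aromatic carbon-carbon bonds become single bonds and two aromatic carbon-oxygen bonds become single bonds. For the class it counts which bonds change and which of them share an atom, nothing else in the molecule; no member has more than 10 non-hydrogen atoms. The reactant is a furan with a hydroxyl group on one ring carbon: a five-membered ring of four carbons and one oxygen, drawn with double bonds C6-C2 and C1-C4 and a single bond C2-C4. C6 and C1 are the two carbons joined to the ring oxygen; C6 carries the hydroxyl group and C1 a hydrogen. C2 and C4, the other two ring carbons, each carry a hydrogen as well. The new bond C6-C1 forms between the two carbons on either side of the ring oxygen. C6-C2 drops to a single bond, C1-C4 drops to a single bond and C2-C4 rises to a double bond. No bond breaks. The product is bicyclic: a three-membered ring of C6, C1 and the oxygen shares C6-C1 with a four-membered ring of C6, C1, C4 and C2. C6 now bears the hydroxyl group, the oxygen, C1 and C2; C1 bears its hydrogen, the oxygen, C4 and C6. Electronic energies in the gas phase, barriers from the minimum at the reactant end of the path; both levels on geometries from B3LYP-D3(BJ)/def2-SVP. 95.9 kcal/mol at B3LYP-D3(BJ)/def2-SVP, 92.9 kcal/mol at ωB97M-V/def2-TZVP: this step's barrier moves by -3.0 kcal/mol between the two. Its class, 61 steps computed alike, has a median of -2.3 kcal/mol for that change, with eight of ten from -3.2 kcal/mol to -1.2 kcal/mol: this step lies inside that span. For a next step computed alike expect the barrier at ωB97M-V/def2-TZVP within 1.1 kcal/mol of its barrier at B3LYP-D3(BJ)/def2-SVP plus the class's median: it held in eight of ten or more of these steps. Taken as it is, this step's barrier at B3LYP-D3(BJ)/def2-SVP misses the one at ωB97M-V/def2-TZVP by 3.0 kcal/mol; adding the median gives 93.6 kcal/mol and leaves 0.7 kcal/mol: within the allowance. This step is one of the 61 steps counted.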